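Trust the drawing and nothing else: `COc1ccc([C:4](=[O:5])/[CH:3]=[C:9](/C)[O:1][CH:7]=O)cc1>>COc1ccc(/[C:4]([O:5][CH:7]=O)=[CH:3]/[C:9](C)=[O:1])cc1`. On the left, C7 is a formyl carbon bonded to O1. O1 sits on C9, and C9 also carries a methyl group. C3 bears one hydrogen and links C9 to C4. C4 carries the methoxyphenyl ring and the carbonyl oxygen O5. On the right, the formyl group sits on O5, C4 is an enol carbon, and C9 with its methyl group is a ketone carbon. O5-C7 forms and O1-C7 breaks. In the drawing C4-C3 rises to a double bond, and so does C9-O1, while O5-C4 and C3-C9 each drop to a single bond. As drawn, from left to right, this step is a 1,5-shift of an acyl group between the two oxygens of an enol ester of a 1,3-dicarbonyl compound.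

What could one ask of these structures before any calculation? The forecaster reasoned that the electrophilic formyl carbon C7 would take up O5 as a nucleophile. The forecaster reasoned that the methoxyphenyl group on C4 would make O5 a somewhat better donor. The forecaster concluded that O5-C7 would change before O1-C7. The forecaster judged that a tetrahedral carbon at C7 would be no true minimum, and it expected a single passage over one transition state. That transition state was expected to be central. The forecaster reasoned from cyclic acyl transfers to a figure for the barrier, and it expected the small formyl group to keep that figure at the lower end of their range.

Now the calculation, with its terms stated once. Barriers are counted from the minimum at the reactant end of the path; unless something else is named they are given in electronic energy, in the gas phase, at B3LYP-D3(BJ)/def2-SVP. The bond orders are of Wiberg's kind, in the IAO basis.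

Take C7 and its two oxygens: how far is O5 from C7, and how much bond order does O1-C7 keep? 23% into the stretch of the path in which the bonds change, the electronic energy at B3LYP-D3(BJ)/def2-SVP in the gas phase stands at 4.0 kcal/mol above the minimum at the reactant end of the path; O5-C7 is 2.11 Å long (bond order 0.15), O1-C7 is 1.42 Å long (0.88).

Where does the transition state lie? The transition state lies at 54% of the stretch of the path in which the bonds change. The blind forecast that the transition state would be central holds: judged by how far the bond changes have come, the transition state is central.

And how high is it, on whose word? The calculation arrives at a barrier of 9.9 kcal/mol in electronic energy above the minimum at the reactant end of the path at B3LYP-D3(BJ)/def2-SVP in the gas phase. Right beside it stands a barrier of 11.2 kcal/mol in electronic energy above the minimum at the reactant end of the path at ωB97M-V/def2-TZVP//B3LYP-D3(BJ)/def2-SVP in the gas phase. On the height, the blind forecast of 27.0 kcal/mol for the barrier in electronic energy above the minimum at the reactant end of the path at B3LYP-D3(BJ)/def2-SVP in the gas phase lies 17.1 kcal/mol over the calculated value.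

Do O5-C7 and O1-C7 change together or one after the other? O5-C7 is half changed at 52% of the stretch of the path in which the bonds change; O1-C7 is half changed at 55% of that stretch. The blind forecast that O5-C7 would change before O1-C7 along the path stays open: the calculation does not settle it.

Does C7 ever rest at a minimum on the way across? The forecast that the path would run in one stage holds: the path has a single stage.

What remains of O1-C7 on the far side of the barrier, and how firmly is O5-C7 in place? 99% into the stretch of the path in which the bonds change, the electronic energy at B3LYP-D3(BJ)/def2-SVP in the gas phase stands at 1.9 kcal/mol above the minimum at the reactant end of the path; O5-C7 is 1.40 Å long (bond order 0.94), O1-C7 is 2.33 Å long (0.08). The step as a whole carries a reaction energy in electronic energy between the minima at the two ends of the path at B3LYP-D3(BJ)/def2-SVP in the gas phase that comes to 0.3 kcal/mol.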